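`c1ccc([C:3]2=[N:2][C@H:4](c3ccccc3)[CH2:1]2)cc1`

How much energy does it take to cut the ring bond between C1 and C4?

The step as drawn is `c1ccc([C:3]2=[N:2][C@H:4](c3ccccc3)[CH2:1]2)cc1>>c1ccc([C:3](/[N:2]=[CH:4]/c2ccccc2)=[CH2:1])cc1`.

The step drawn here, read from left to right, is a four-electron ring opening of a 1-azetine.

What do the structures show? The reactant holds a four-membered ring with one nitrogen atom in it. Around that ring run C1, C3, N2 and C4. C3 carries a phenyl group and is double-bonded to N2, C4 carries the second phenyl group and one hydrogen, and C1 is the methylene group joining C3 and C4.

Which bonds have to change? C1-C4 breaks and the ring opens. C1-C3 rises to a double bond, which leaves C1 as a methylene end. N2-C4 rises to a double bond, and C3-N2 drops to a single bond.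

How long is the breaking bond on its way through the saddle point? The path starts with C1-C4 measuring 1.57 Å at the reactant end of the path, and the optimised structure at the top has C1-C4 measuring 2.10 Å at the transition state.

How far has each bond come there? The charges are IAO charges and the bond orders are of Wiberg's kind, in the IAO basis, at B3LYP-D3(BJ)/def2-SVP. The calculation has C1-C4 with a bond order of 0.55 at the transition state, and C1-C4 has made 45% of its change in bond order. Around it the ring has C1-C3 with a bond order of 1.27, N2-C4 with a bond order of 1.27 and C3-N2 with a bond order of 1.53.

Do the two ends of the breaking bond take on charge? The path starts with a charge of -0.29 e on C1 at the reactant end of the path and a charge of 0.02 e on C4. The structure at the top has a charge of -0.35 e on C1 at the transition state and a charge of 0.04 e on C4.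

Where between reactant and product does this structure lie? The transition state is central.

Does anything interrupt the way across? The path has a single stage.

How high, then, is the climb? What follows is electronic energy at B3LYP-D3(BJ)/def2-TZVP on geometries from B3LYP-D3(BJ)/def2-SVP in the gas phase wherever nothing else is named, with each barrier counted from the minimum at the reactant end of the path. The climb comes out as a barrier of 25.5 kcal/mol in electronic energy above the minimum at the reactant end of the path at B3LYP-D3(BJ)/def2-TZVP//B3LYP-D3(BJ)/def2-SVP in the gas phase.

Does a surrounding continuum change it? Going from the gas phase to the SMD (solvation model based on density) continuum model of acetonitrile at B3LYP-D3(BJ)/def2-SVP, in electronic energy, raises the barrier, counted from the reactant at its lowest located minimum, by 1.2 kcal/mol.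

Where does the step end? The path closes with a reaction energy of -9.2 kcal/mol in electronic energy between the minima at the two ends of the path at B3LYP-D3(BJ)/def2-TZVP//B3LYP-D3(BJ)/def2-SVP in the gas phase.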